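A: The forecaster saw the reaction as drawn, `CC1(C)[CH:3]2[C:8](C)(N)[C:1]12[NH2:6]>>CC(C)(/[CH:3]=[C:8](/C)N)[C-:1]=[NH2+:6]`. It also had the list of changing bonds, the level and the medium. No computed number reached it.

B: What can be read off the left-hand structure?

A: C1 carries the amino nitrogen N6 and is bonded to C3, to C8 and to the dimethyl carbon. C3 carries one hydrogen and is bonded to C8 and to the dimethyl carbon as well. C1, C3 and C8 make a three-membered ring. C1, C3 and the dimethyl carbon make a second one, and the two rings share C1-C3. C8 bears a methyl group and an amino group.

B: And on the right?

A: C1-C8 and C1-C3 break. C8-C3 rises to a double bond and C1-N6 rises to a double bond, with a formal negative charge on C1 and a formal positive charge on N6. The dimethyl carbon still joins C1 to C3.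

B: What did the forecaster make of that cage?

A: The forecaster reasoned that C1 would leave the ring as a divalent carbon. It thought the cage would store a great deal of energy. It expected the central bond C1-C3 to be long and weak, but was mistaken about the length: in such a cage the central bond is usually about as short as the side bonds.

B: Would anything support the atoms left behind?

A: The forecaster argued that the lone pair of N6 should help C1 and that the amino group on C8 should help C8. Those two supports and the stored energy should lower the barrier.

B: Where would it place the saddle point?

A: The forecaster judged that the species on the right would still be high in energy. The saddle point should then resemble that species. The forecaster pictured C1-C3 as largely broken there, and it expected C1-C8 to be stretched but trailing. It guessed a late saddle point, a barrier height and a length for each breaking bond.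

B: Now the calculation. What is the shape of the path?

A: The path has a single stage.

B: And the energies?

A: Barriers are counted from the minimum at the reactant end of the path; unless something else is named they are given in electronic energy, in the gas phase, at ωB97M-V/def2-TZVP//B3LYP-D3(BJ)/def2-SVP. The calculation places the overall change at a reaction energy of -1.8 kcal/mol in electronic energy between the minima at the two ends of the path at ωB97M-V/def2-TZVP//B3LYP-D3(BJ)/def2-SVP in the gas phase. Keeping the structures of the saddle point and of the minima on both sides as B3LYP-D3(BJ)/def2-SVP gave them, the barrier in electronic energy above the minimum at the reactant end of the path in the gas phase is 22.4 kcal/mol at B3LYP-D3(BJ)/def2-SVP, 27.2 kcal/mol at M06-2X/def2-TZVP and 24.5 kcal/mol at ωB97M-V/def2-TZVP. The blind forecast of 33.0 kcal/mol for the barrier in electronic energy above the minimum at the reactant end of the path at ωB97M-V/def2-TZVP//B3LYP-D3(BJ)/def2-SVP in the gas phase came out 8.5 kcal/mol too high.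

B: Now C1-C8.

A: The optimised structures have a C1-C8 distance of 1.50 Å at the reactant end of the path, then a C1-C8 distance of 2.08 Å at the transition state. The forecast of 1.95 Å for C1-C8 came out 0.13 Å too short, which counts as a hit.

B: And the central bond?

A: Here the geometries run from a C1-C3 distance of 1.51 Å at the reactant end of the path to a C1-C3 distance of 1.88 Å at the transition state. The forecast of 2.15 Å for C1-C3 came out 0.27 Å too long.

B: That leaves the look of the saddle point.

A: The bond orders are of Wiberg's kind, in the IAO basis and the charges are IAO charges, at B3LYP-D3(BJ)/def2-SVP. The two breaking bonds stand at a C1-C8 bond order of 0.38 at the transition state and a C1-C3 bond order of 0.47. The other two labelled bonds stand at a C1-N6 bond order of 1.30 and a C8-C3 bond order of 1.32. C1-C8 has made 61% of its change in bond order, and C1-C3 has made 47% of its change in bond order. The forecast that C1-C8 would trail C1-C3 does not hold: C1-C8 is ahead. The two breaking bonds have made 54% of their change in bond order on average. The blind forecast that the transition state would be late does not hold: the transition state is central.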